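At the reactant end of the path, before any bond has started to change, this case is one neutral molecule, and its whole change is drawn in `C[SiH:9](C)[CH2:3]/[CH:8]=[CH:7]/c1cccc(F)c1>>C[SiH:9](C)[C@H:7](c1cccc(F)c1)[CH:8]=[CH2:3]`. The step drawn here, read from left to right, is a 1,3-silyl shift of an allylsilane. The reactant, `C[SiH:9](C)[CH2:3]/[CH:8]=[CH:7]/c1cccc(F)c1`, is built on a chain of three carbons, C3, C8 and C7, with a dimethylsilyl group at one terminus and a benzene ring at the other. The silicon, Si9, carries two methyl groups and one hydrogen, and its fourth bond goes to C3. C3 is a methylene carbon with two hydrogens. It is joined by a single bond to C8, and C8 is joined by a double bond to C7. That double bond is drawn trans, with C3 on one side and the benzene ring on the other. C8 bears one hydrogen and no substituent. C7 bears one hydrogen and the benzene ring, whose fluorine stands meta to the point of attachment.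

The product, `[CH2:3]=[CH:8][C@@H:7](c1cccc(F)c1)[SiH:9](C)C`, holds the same atoms in a different connection. Si9 is bonded to C7, and C3 has become the methylene end of a terminal vinyl group. C7 therefore carries four different groups: a hydrogen, the fluorinated benzene ring, the dimethylsilyl group and the vinyl group. It is drawn as a stereocentre of one configuration, which the reactant lacks. Read outward from the silicon, the product is again an allylsilane, with the silicon on a carbon next to a double bond.

Four changes connect the two structures. The bond Si9-C7 forms. The bond Si9-C3 breaks. C3-C8 rises to a double bond. C8-C7 drops to a single bond. The two methyl groups and the hydrogen stay on Si9, each carbon of the chain keeps its hydrogens, and the benzene ring and its fluorine stay on C7. The silicon thus passes between the two termini of the three-carbon chain, from the methylene carbon to the carbon bearing the benzene ring.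

How far a bond has come means the share that it has made of its change in Wiberg bond order between the path's two ends; energies are electronic, at B3LYP-D3(BJ)/def2-SVP, in the gas phase, counted from the minimum at the reactant end of the path. This step's barrier is 47.6 kcal/mol and its reaction energy +5.4 kcal/mol. The saddle point in numbers: Si9-C7 2.40 Å (bond order 0.22) and Si9-C3 2.47 Å (bond order 0.18). The 45 steps of its class, computed alike, have a median of 52% for how far the two forming and breaking bonds have come at the saddle point, and eight of ten lie between 50% and 54%; here it is 54% on the mean: this step lies at the upper edge of that span, within a point of its end. Up to a reaction energy of +4.2 kcal/mol, their median, these steps make up the less uphill half, with saddle points at a median of 51%; the other half at 53%: in this class the bonds have come less far at the saddle points of the less uphill steps; this step is of the more uphill half. Its class beside two others computed alike, in the order of their median reaction energies; each gives that median and the median of how far the bonds have come at the saddle points: 229 steps of the kind a diimide reduction of an alkene: -71.4 kcal/mol, 21%; 118 steps of the kind a six-electron ring closure of a dienylketene to a cyclohexa-2,4-dienone: -28.6 kcal/mol, 27%; this step's own class, 45 steps: +4.2 kcal/mol, 52%. Of every 100 steps of this step's class 0 have the bond in Si9-C7's place further along at the saddle point, 100 the one in Si9-C3's place, and in 0 the two are level or no call can be made; in this step Si9-C3 is the further along. Eight of ten or more of the steps of this step's class keep within 2 points of its median; allow for as much on a next step of the class; less far the less uphill that next step is.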